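`Clc1ccccc1/[CH:1]=[CH:8]/[CH2:9][N:7]=[N+:2]=[N-:6]`

An ortho-chlorophenyl group sits on C1 and an azide group on C9 in `Clc1ccccc1/[CH:1]=[CH:8]/[CH2:9][N:7]=[N+:2]=[N-:6]>>Clc1ccccc1[C@H:1]([N:6]=[N+:2]=[N-:7])[CH:8]=[CH2:9]`. In the reactant, C1 and C8 each carry one hydrogen and are joined by the carbon-carbon double bond, drawn with the aryl group and C9 trans across it. C8 bears no substituent beyond C9, and C9 is a methylene carbon bonded to C8 and N7. The chlorine stands on the ring carbon next to the ring carbon bonded to C1. The step drawn here, read from left to right, is a [3,3]-sigmatropic shift of an allylic azide (Winstein rearrangement).

The reactant `[N-:6]=[N+:2]=[N:7][CH2:9]/[CH:8]=[CH:1]/c1ccccc1Cl` has its nitrogen chain attached through N7. N2, the central nitrogen, carries the formal positive charge, and N6, at the free end, carries the formal negative charge. The product `[CH2:9]=[CH:8][C@@H:1]([N:6]=[N+:2]=[N-:7])c1ccccc1Cl` contains the same atoms in a new arrangement, so the two structures are isomers. Its azide group stands on C1 and is attached through N6, while N7 now lies at the free end and carries the formal negative charge. C1 therefore bears four different groups: the ortho-chlorophenyl group, one hydrogen, the azide group and a vinyl group, and it is drawn as a stereocentre. C8 and C9 make up that vinyl group, with C9 as its methylene end.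

Reading the reactant as the chain C1, C8, C9, N7, N2, N6 locates every change. The new bond N6-C1 forms between the two ends of this chain, and N7-C9 breaks at its middle. Counted outward from N7-C9, C1 is the third atom on the carbon side and N6 the third atom on the nitrogen side. C8-C1 drops to a single bond, and C9-C8 rises to a double bond. N6-N2 and N2-N7 are drawn as double bonds on both sides of the reaction. The phenyl ring and its chlorine are drawn alike on both sides.

A bond's progress is the share made of its change in Wiberg bond order from end to end of the path; the energies, electronic, in the gas phase, at B3LYP-D3(BJ)/def2-SVP, count from the minimum at the reactant end of the path. 25.3 kcal/mol is the barrier, +3.5 kcal/mol the reaction energy. The saddle point has N6-C1 at 2.13 Å (bond order 0.34) and N7-C9 at 2.24 Å (bond order 0.28). 54%: so far, on the mean, the two forming and breaking bonds have come at the saddle point; over 72 steps of the class, computed alike, the median is 52%, and the middle eight tenths run from 49% to 54%: this step lies at the upper edge of that span, within a point of its end. Cut in two at their median reaction energy, +3.5 kcal/mol, these steps part so: the less uphill half has its saddle points at a median of 50%, the other half at 54%: in this class the bonds have come less far at the saddle points of the less uphill steps; this step is of the less uphill half. Three classes computed alike, in the order of their median reaction energies, each with that median and with the median of how far the bonds have come at its saddle points: 292 steps of the kind a 1,3-dipolar cycloaddition of a nitrile imine to an alkene: -56.1 kcal/mol, 23%; 507 steps of the kind a 1,3-dipolar cycloaddition of an azide to an alkene: -20.3 kcal/mol, 35%; this step's own class, 72 steps: +3.5 kcal/mol, 52%. Of every 100 steps of this step's class 0 have the bond in N6-C1's place further along at the saddle point, 90 the one in N7-C9's place, and in 10 the two are level or no call can be made; in this step N7-C9 is the further along. In this step's class the bonds have come within 3 points of the class's median in eight of ten or more of the steps: so much to allow for on a next step of the class; less far the less uphill that next step is.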